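In `[H]/N=C/[N+:7](N)([O-:9])[CH3:3]>>[H]/N=C/[N:7](N)[O:9][CH3:3]`, C3-O9 forms and C3-N7 breaks, both at the methyl carbon C3. Sorted by what happens to the bonds, this step stands with steps that start from one molecule, from a public data set, recomputed at one level, in which likewise a carbon-oxygen bond forms and a carbon-nitrogen bond breaks. Membership goes by the changing bonds and by which of them share an atom, not by what else the molecule bears; the largest member has 10 non-hydrogen atoms. In the reactant, N7 is a tetrasubstituted nitrogen with a formal positive charge. It carries four groups: the methyl group through C3, the oxygen O9, an amino group and an imine carbon, whose double bond leads to a terminal nitrogen bearing one hydrogen. O9 is bonded to N7 alone and carries the formal negative charge, so the reactant is an amine oxide, a neutral molecule with its two opposite formal charges on adjacent atoms. C3 has three hydrogens, and N7 is its fourth neighbour. The methyl group ends on the oxygen that was bonded to its former nitrogen. In the product, O9 is a methoxy oxygen bonded to both C3 and N7, while N7 bears three groups and no formal charge, and O9 bears none either. B3LYP-D3(BJ)/def2-SVP, gas phase, for energies, geometries and harmonic frequencies alike; in this class one molecule passes through the saddle point, and both barriers count from the minimum at the reactant end of the path. The zero-point energy is the vibrational energy left at absolute zero; the saddle point's share less the starting point's is added to the electronic barrier. This step's barrier: 58.8 kcal/mol in electronic energy, 56.6 kcal/mol with zero-point energy; the correction is -2.2 kcal/mol. Among 137 steps of this class the correction runs from -2.7 kcal/mol to -0.9 kcal/mol in four cases of five, with -2.1 kcal/mol as its median; the step told here lies inside that range. With only the electronic barrier of a further step in hand: take off 2.1 kcal/mol, keep 1.2 kcal/mol as margin; at least four of five counted steps lay inside. For this step the median correction gives 56.7 kcal/mol, the computed barrier 56.6 kcal/mol: a gap of 0.1 kcal/mol, inside the margin.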